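Which groups sit on or next to the reacting atoms? In `CC(C)(C)C=[C:5]=[O:7]` a tert-butyl group stands on the carbon next to C5, and that carbon also carries one hydrogen. C5 is double-bonded to that carbon and to O7. In `C[C:3](F)=[C:6]=O` C3 carries a methyl group and a fluorine and is double-bonded to C6, and C6 has a doubly bonded oxygen of its own. Those are the facts of the drawing, and the reasoning starts from them.

The drawn product `CC(C)(C)/C=[C:5]1\[O:7][C:6](=O)[C@@:3]1(C)F` has a four-membered ring. Its ring atoms are C3, C5, O7 and C6, so the bonds C3-C5 and C6-O7 must form. C3-C6 drops to a single bond, and so does C5-O7. C5 keeps a double bond outside the ring to the carbon with the tert-butyl group, and C6 keeps its doubly bonded oxygen.

The step drawn here, read from left to right, is a [2+2] cycloaddition of two ketenes to a 4-alkylidene beta-lactone (the diketene type).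

What has to be known next is how far each of these bonds has come at any point of the reaction. For that a measure is needed: the bond orders are of Wiberg's kind, in the IAO basis.

What would one expect before any calculation? The forecaster reasoned that a ketene's central carbon would be the electrophilic site and its terminal carbon the nucleophilic site, so C3 should attack C5 first. It reasoned that C5 would be a good acceptor since the developing negative charge would sit on O7. It reasoned that O7 would then swing onto C6, the central carbon of the second ketene. The forecaster concluded that C6-O7 would lag behind C3-C5, and it expected the path to run in two stages through a single transition state. The forecaster pictured C3-C5 as substantially formed at the saddle point while C6-O7 would be barely started, and it judged the transition state to be central. The forecaster thought that the tert-butyl group and the fluorine would each add to the barrier.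

Each of those claims needs a number. The list of questions is short: where the saddle point lies, what its height is, in what sequence the new bonds change, and what shape the path has. Energies enter now, so their terms must be fixed. The level is B3LYP-D3(BJ)/def2-SVP in the gas phase and the energies are given in electronic energy, unless something else is named; a barrier is counted from the complex of the two partners.

How far apart do C3 and C5 stand on the climb, and how far C6 and O7? At 24% of the stretch of the path in which the bonds change the electronic energy at B3LYP-D3(BJ)/def2-SVP in the gas phase is 16.5 kcal/mol above the complex of the two partners, with C3-C5 at 1.84 Å (bond order 0.48), C6-O7 at 2.79 Å (0.09).

A height means little until it has a place, so the next thing to ask is where the top lies. The transition state comes at 27% of the stretch of the path in which the bonds change. At the transition state, C6-O7 is less advanced than C3-C5. The blind forecast that the transition state would be central does not hold: judged by how far the bond changes have come, the transition state is early.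

How high is that saddle point? The climb comes out as a barrier in electronic energy above the complex of the two partners at B3LYP-D3(BJ)/def2-SVP in the gas phase that comes to 16.5 kcal/mol. Next comes a barrier in electronic energy above the complex of the two partners at ωB97M-V/def2-TZVP//B3LYP-D3(BJ)/def2-SVP in the gas phase that comes to 18.1 kcal/mol. The blind forecast of 23.0 kcal/mol for the barrier in electronic energy above the complex of the two partners at B3LYP-D3(BJ)/def2-SVP in the gas phase came out 6.5 kcal/mol too high.

Now the sequence of the two new bonds. Do they change together or one after the other? To answer that, each bond needs its own midpoint on the path. C3-C5 is half changed at 25% of the stretch of the path in which the bonds change, and C6-O7 is half changed at 71% of that stretch. The blind forecast that C3-C5 would change before C6-O7 along the path holds: along the path C6-O7 lags behind C3-C5.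

What of the shape of the path? The forecast that the path would run in two stages does not hold: along the path the bonds change in one stage.

One more look at the same two distances is needed, this time at the far side of the stretch. How do the ring atoms stand there? At 99% of the stretch of the path in which the bonds change the electronic energy at B3LYP-D3(BJ)/def2-SVP in the gas phase is 20.6 kcal/mol below the complex of the two partners, with C3-C5 at 1.51 Å (bond order 0.94), C6-O7 at 1.42 Å (0.92). The point at 99% of that stretch is not the path's end: its energy stands 14.1 kcal/mol above the minimum at the product end of the path. The step comes with a reaction energy in electronic energy between the minima at the two ends of the path at B3LYP-D3(BJ)/def2-SVP in the gas phase that comes to -34.7 kcal/mol.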